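How high is the barrier for this hydrogen shift? I turn to the drawing.

`[RhH2+:4]<-1<-2(<-[OH]C)(<-[CH:6]([C@H]3N(C(OC)=O)c4c(C(C3)=O)cc(cc4)Cl)=[CH2:5]2)<-[P:2](C)(CC[P:3]1(C)C)C>>[RhH+:4]<-1(<-[P:3](C)(C)CC[P:2]1(C)C)(<-[OH]C)[C@@H:6]([C@@H]1CC(=O)c2c(N1C(OC)=O)ccc(Cl)c2)[CH3:5]`

The step is a hydride shift from a cationic rhodium dihydride to the end carbon of a bound alkene. I read the metal first. At the start Rh4 carries bis(dimethylphosphino)ethane and methanol. Rh4 also holds a second hydrogen besides H4. The alkene is C6 and C5, and C5 is its end carbon. C6 carries a six-membered ring with a nitrogen and a ketone, fused to a benzene ring with a chlorine. That nitrogen holds a methyl carbamate. At the start the alkene is already lined up with the bond from Rh4 to H4. The source of both energies and geometries is the neural network potential OrbMol v2.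

A forecast came first, from a forecaster who saw the drawing, the type of step and a note on the start, and no number. It reasoned that little reorganisation was needed, and it pictured H4 sliding a short way onto C5 through a compact saddle point. It took the positive charge to make the alkene electrophilic, while the electron-rich phosphines and the other hydride made H4 properly hydridic. It judged that the unhindered C5 lay open to H4, and that the ring substituent on C6 and the carbamate nitrogen beside it weakened the new bond from Rh4 to C6 without adding much to a small barrier. It thought the trade of a metal-hydride bond and an alkene pi bond for a strong carbon-hydrogen bond and a metal-carbon bond clearly downhill, tempered by the open site left behind and the shifting ligands. It concluded that so easy and exothermic a step had an early saddle point, with Rh4-H4 stretched only a little.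

Now the calculation. OrbMol v2 aims to copy ωB97M-V/def2-TZVPD; a small network taught at this level on similar steps corrected its electronic energies. The complex is a singly charged cation, computed without a counterion. Barriers count from the starting form, in gas-phase electronic energy. I find a 1.9 kcal/mol barrier. One starting conformer lies behind the barrier. The guess of 5.0 kcal/mol for the barrier proved 3.1 kcal/mol too high. The end lies 5.0 kcal/mol below the start, and the guess for end minus start, -14.0 kcal/mol, lay 9.0 kcal/mol too low.

I follow the bonds next. C5-H4 forms, and Rh4-H4 and Rh4-C5 pass into an agostic contact. Rh4-H4 moves from 1.58 Å at the outset to 1.61 Å at the top and to 1.85 Å at the finish. On Rh4-H4 in the transition state the forecaster said 1.66 Å, which is 0.05 Å too long. Rh4-C5 moves from 2.24 Å through 2.24 Å at the top to 2.32 Å. At the top Rh4-C6 is 2.16 Å, at the finish 2.06 Å. C6-C5 moves from 1.38 Å at the outset to 1.42 Å at the top and to 1.50 Å at the finish. C5-H4 is 1.18 Å at the finish. At the end H4 and C5 are held by Rh4 in an agostic contact, which the drawing does not show. No length is given for C5-H4 at the saddle, where the method is less sure. Rh4-P2 moves from 2.37 Å at the outset to 2.34 Å at the top and to 2.25 Å at the finish. At the top Rh4-P3 comes to 2.30 Å; it is 2.27 Å at the outset and 2.36 Å at the finish.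

Then I take stock. In one direction, forward or back, the barrier is near the error of the method. Electronic energies include no zero-point energy, while a hydrogen moves in this step. Forms with the ligands rearranged were not computed. I stop at this saddle point. Only this step of the cycle was calculated.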